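Groups on and next to the reacting atoms come first, straight off the drawing: `C[c:5]1[cH:3][cH:2]c(=O)o[cH:4]1.C[C:8]#[C:1]C=O>>C[C:5]1=[CH:3][C@@H:2]2C(=O)O[C@H:4]1[C:8](C)=[C:1]2C=O`. As drawn, from left to right, this step is a Diels-Alder reaction of a 2-pyrone with an alkyne. In the pyrone the reacting atoms are C2 and C4, each carrying a hydrogen. C2 is bonded to the ring carbonyl carbon and to C3. C4 is bonded to the ring oxygen and to C5, and C5 carries a methyl group. The alkyne has an aldehyde group on C1 and a methyl group on C8. On the product side stands a bridged bicyclic lactone with C2 and C4 as its bridgeheads. Two bonds form: C2-C1 and C4-C8. No bond breaks in the drawing. C3-C5 rises to a double bond. C2-C3 drops to a single bond, as does C5-C4. C1-C8, a triple bond in the alkyne, is a double bond in the product. The carbonyl carbon and the ring oxygen make up one bridge between C2 and C4, C3 and C5 a second, C1 and C8 a third. C2 ends up bonded to C1, C3, the carbonyl carbon and its hydrogen; C4 to C8, C5, the ring oxygen and its hydrogen.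

All energies are electronic energies in the gas phase; by reaction energy is meant the difference between the separate, relaxed molecules of the two sides; both levels are run on one set of geometries, from B3LYP-D3(BJ)/def2-SVP. For this step the calculation gives a reaction energy of -41.8 kcal/mol at B3LYP-D3(BJ)/def2-SVP and of -43.9 kcal/mol at ωB97M-V/def2-TZVP: the reaction energy shifts by -2.1 kcal/mol. For this class (389 counted steps), the same change of level shifts the reaction energy by -2.1 kcal/mol in the median, by -3.2 kcal/mol to -1.2 kcal/mol in eight of ten; this step is among those counted and lies inside that span. For a further step of this class, the class's rule gives its reaction energy at ωB97M-V/def2-TZVP as the one at B3LYP-D3(BJ)/def2-SVP less 2.1 kcal/mol; the margin is 1.1 kcal/mol, that span's farthest reach from its median; the margin tells how well the one level can stand in for the other in this class, not how accurate either is. Worked on this step, -41.8 kcal/mol less 2.1 kcal/mol makes -43.9 kcal/mol: the value at ωB97M-V/def2-TZVP, to the tenth.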